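What would somebody make of `CO[C@@H]1[C@@H]2CC[C@@H]21` going to `[CH2-][O+]=CC1CCC1` with nothing but the drawings at hand? The forecaster thought of a fragmentation in which all the changes happen in a single event. The labelled reaction is `C1C[C@@H:5]2[C@H]1[C@@H:6]2[O:9][CH3:8]>>C1C[CH2:5]C1[CH:6]=[O+:9][CH2-:8]`. The drawings say this much: C6-C5 in the three-membered ring breaks, C8-H8 in the methyl group breaks, and C5-H8 forms. The atoms C5, C6, O9, C8 and H8 make up a ring of five atoms. The product is drawn with a positive formal charge on O9 and a negative one on C8.

How high should the climb be? The forecaster reasoned that the small fused rings would want to open and that this should make the ring bond cheaper to stretch. Against that, the forecaster argued that the hydrogen would have to leave a methyl group with no help from any neighbour, which is mistaken, since the neighbouring ether oxygen O9 somewhat weakens the methyl C-H bonds. The forecaster held that the separated charges of the product would find nothing to steady them. It reasoned that the two effects would only partly cancel, so the barrier was expected to stay high.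

Where on the path should the saddle point sit? The forecaster judged that so costly a product should pull the transition state toward itself. The hydrogen was expected to be largely handed over to the ring carbon. The ring bond was expected to be stretched past any bonding distance.

What has to be known to test this? The geometry comes to mind at once. The calculation gives C6-C5 measuring 1.50 Å at the reactant end of the path and C8-H8 measuring 1.11 Å. At the saddle point it gives C5-H8 at 1.31 Å and C8-H8 at 1.62 Å and C6-C5 at 2.01 Å at the transition state. Lengths alone do not tell how much bonding is left, which calls for a definition: by bond order is meant the Wiberg bond order in the IAO basis, by charge the IAO charge. The calculation then gives a C5-H8 bond order of 0.58 at the transition state and a C6-C5 bond order of 0.34. On the whole set of changes, the three forming and breaking bonds have made 62% of their change in bond order on average. Does the negative charge drawn on the methylene end show up already? The calculation gives a charge of -0.17 e on C8 at the reactant end of the path and a charge of -0.33 e on C8 at the transition state. On the course of the path, the path runs in one stage.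

Now the energy, and with it a convention: unless something else is named, an energy here is an electronic energy at B3LYP-D3(BJ)/def2-SVP in the gas phase, and a barrier is counted from the minimum at the reactant end of the path. The calculation gives a reaction energy of 39.0 kcal/mol in electronic energy between the minima at the two ends of the path at B3LYP-D3(BJ)/def2-SVP in the gas phase. How much does the height depend on the method? According to the calculation, the same saddle point gives a barrier in electronic energy above the minimum at the reactant end of the path in the gas phase of 82.4 kcal/mol at M06-2X/def2-TZVP, 80.4 kcal/mol at ωB97M-V/def2-TZVP and 74.3 kcal/mol at B3LYP-D3(BJ)/def2-SVP.

What became of each guess? On the height: the blind forecast of 52.0 kcal/mol for the barrier in electronic energy above the minimum at the reactant end of the path at B3LYP-D3(BJ)/def2-SVP in the gas phase came out 22.3 kcal/mol too low. On the place of the saddle point: the blind forecast that the transition state would be late holds: the transition state is late. On the new bond to hydrogen: the blind forecast of 1.35 Å for C5-H8 at the transition state came out 0.04 Å too long, which counts as a hit. On the ring bond: the forecast of 2.15 Å for C6-C5 came out 0.14 Å too long, which counts as a hit. With the geometries unchanged, a better level, ωB97M-V/def2-TZVP, gives this step a reaction energy of +50.4 kcal/mol.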